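What has to happen to the bonds in `C[n:9]1[n:2][n:3][c:7](-c2ccc(-c3cccc(C(F)(F)F)c3)o2)[n:8]1>>C[N-:9][N+:8]#[C:7]c1ccc(-c2cccc(C(F)(F)F)c2)o1.[N:2]#[N:3]`, and how high is its barrier?

Two bonds have to break, C7-N3 and N9-N2, and no bond forms between atoms that were apart. The step drawn here, read from left to right, is a loss of dinitrogen from a 2,5-disubstituted tetrazole to a nitrile imine.

Let us take the reactant slowly. Its tetrazole is a five-membered ring of four nitrogens and one carbon. Going round it, you meet N9, N2, N3, C7 and N8, and N8 is bonded back to N9. The label numbers are tags on the atoms of the drawing; they are not the ring positions of the name. N9 carries a methyl group. C7 carries a furan ring, attached through one of the two carbons next to the furan oxygen. The other carbon next to that oxygen carries a phenyl ring, and the phenyl ring has a trifluoromethyl group at its meta position. N2, N3 and N8 carry no substituent.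

Now look at where the two breaks fall. C7-N3 is the ring bond between the carbon and a nitrogen, and N9-N2 is a ring bond between two nitrogens. N2 and N3 are bonded to each other, and each of them is held to the rest of the ring by exactly one of the bonds that break. Cutting both frees that pair from the ring.

The pair leaves as dinitrogen, with N2-N3 a triple bond. The other product is an open chain: C7-N8 is now a triple bond, N8 bears a formal positive charge, and N9, still bonded to N8 and to its methyl group, bears a formal negative charge. C7 keeps its furan ring.

In this class one molecule passes through the saddle point; level, geometries and harmonic frequencies: B3LYP-D3(BJ)/def2-SVP; an ideal gas, 298.15 K, 1 atm; barriers count from the reactant at its lowest located minimum. The Gibbs free energy of activation is the electronic barrier plus the changes in zero-point energy and thermal enthalpy, plus the entropy term, which is minus the temperature times the change in entropy. This reaction's barrier: 43.8 kcal/mol in electronic energy, 38.8 kcal/mol in free energy; the correction is -5.0 kcal/mol. The entropy term alone comes to -1.9 kcal/mol: a single molecule keeps its translation and nearly all its rotation on the way to the saddle point. Over 197 counted reactions of the class: a median of -4.7 kcal/mol, -5.0 kcal/mol to -4.1 kcal/mol for four in five; here it lies at the lower end of that range. Taking 4.7 kcal/mol off the electronic barrier of each of these reactions gave the one in free energy to within 0.6 kcal/mol in at least four cases in five: the margin to keep. Here: 43.8 kcal/mol less 4.7 kcal/mol leaves 39.1 kcal/mol, against 38.8 kcal/mol computed: 0.3 kcal/mol apart, inside the margin.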